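A forecaster who sees this step only as drawn has the two reactants, the product, the list of bonds that change and the method to be used; energies, distances and bond orders of the saddle point are hidden from it. The whole step is `CN(C)C(=O)[CH:7]=[N+:8]=[N-:2].C[C:6]1=[CH:3]C1>>CN(C)C(=O)[C@@H:7]1[N:8]=[N:2][C@:6]2(C)C[C@H:3]12`. To fix the names, partner A is `CN(C)C(=O)[CH:7]=[N+:8]=[N-:2]`, which bears N2, C7 and N8, and partner B is `C[C:6]1=[CH:3]C1`, which bears C3 and C6. As drawn, C7 carries the dimethylamide group and is joined to N8, which in turn is joined to the terminal N2. In the other molecule C6 carries a methyl group, C3 carries a hydrogen, and the two share a double bond inside a ring of three carbons. Two bonds form: C7-C3 closes on one side and N2-C6 closes on the other. The product therefore holds a ring of two nitrogens and three carbons, fused to the ring of three carbons that remains.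

The forecaster reasoned that C7 is the nucleophilic end of the diazo unit and would reach for the unsubstituted ring carbon. It thought that this carbon was the more accessible and the more electrophilic end of the double bond, though the latter is probably mistaken, since the methyl group on C6 should make C3 the more nucleophilic end. The terminal nitrogen was expected to pair with the methyl-bearing carbon, and the forecaster argued that the methyl group would hold this second contact back. It therefore expected a clearly uneven pair of distances, with the carbon-carbon contact the shorter one. On the energy, the forecaster assumed that the three-membered ring already looks like its product form and would need hardly any reshaping. The forecaster concluded that the barrier should be low and that the saddle point should come early.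

The geometry is the natural place to begin the comparison. In the optimised saddle point the reacting atoms form a ring of five atoms, with C7-C3 measuring 2.28 Å at the transition state. On that contact, the forecast of 2.22 Å for C7-C3 was 0.06 Å too short, which counts as a hit. The nitrogen end of the same structure has N2-C6 measuring 2.34 Å. The forecast of 2.60 Å for N2-C6 was 0.26 Å too long. For reference, the finished ring has C7-C3 measuring 1.52 Å at the product end of the path and N2-C6 measuring 1.47 Å.

How far the bonding has changed needs a definition: by bond order is meant the Wiberg bond order in the IAO basis, by charge the IAO charge, at B3LYP-D3(BJ)/def2-SVP. On that scale C7-C3 has made 29% of its change in bond order at the transition state, and N2-C6 has made 24% of its change in bond order. The calculation also assigns a synchronicity of 0.90 at the transition state. As for the position of the saddle point along the path, the blind forecast that the transition state would be early holds: this is an early transition state.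

The energies need their convention stated: what follows is electronic energy at ωB97M-V/def2-TZVP on geometries from B3LYP-D3(BJ)/def2-SVP in the gas phase wherever nothing else is named, with each barrier counted from the separated molecules. A decomposition is available at the level of the geometries, where the 19.2 kcal/mol of electronic energy to distort partner A, the 6.4 kcal/mol of electronic energy to distort partner B and the electronic interaction energy of -14.7 kcal/mol between them add up to the barrier of 10.9 kcal/mol in electronic energy above the separated molecules at B3LYP-D3(BJ)/def2-SVP in the gas phase. Between the two partners, the electronic distortion energy of partner B at B3LYP-D3(BJ)/def2-SVP in the gas phase, 6.4 kcal/mol, is smaller than that of partner A, 19.2 kcal/mol. The value depends on the functional and basis set applied to the fixed geometries: with the saddle point and the minima on both sides kept as optimised at B3LYP-D3(BJ)/def2-SVP, the barrier in electronic energy above the separated molecules in the gas phase comes to 10.9 kcal/mol at B3LYP-D3(BJ)/def2-SVP, 9.9 kcal/mol at B3LYP-D3(BJ)/6-31G(d), 17.5 kcal/mol at M06-2X/def2-TZVP, 14.6 kcal/mol at ωB97X-D/def2-SVP and 16.0 kcal/mol at ωB97M-V/def2-TZVP. Regarding the height of this climb, the blind forecast of 9.0 kcal/mol for the barrier in electronic energy above the separated molecules at ωB97M-V/def2-TZVP//B3LYP-D3(BJ)/def2-SVP in the gas phase was 7.0 kcal/mol too low.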